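On seeing `[H]/[N:3]=[CH:9]/[CH:6]([OH:8])OC` beside `CO[C:6](=[O:8])[CH2:9][NH2:3]`, the forecaster thought of two hydrogens moving at once within one molecule. The drawn structures say which ones. H6 sits on C6, the carbon that also carries the methoxy group and the hydroxyl oxygen O8. C6-H6 breaks and C9-H6 forms on the neighbouring imine carbon. H8 sits on O8. O8-H8 breaks and N3-H8 forms on the imine nitrogen. The product is an amino ester.

How high should the climb be? The forecaster reasoned that the shift of H6 across the carbon-carbon bond would pass through a tight arrangement of three centres and would be demanding on its own. It reasoned that the proton would travel through a bent cyclic arrangement. The forecaster argued that coupling the two transfers would let the charges developing on oxygen and nitrogen offset each other, yet it expected the combined distortion to keep the barrier high.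

Where should the saddle point lie? The forecaster expected the energy released to keep the transition state from being late. It reasoned that H6 would need much reorganisation before the carbonyl group could appear, so it guessed a central transition state. The forecaster pictured H8 roughly midway between O8 and N3, and it expected the proton to stay a little closer to oxygen.

What has to be known to test this? The geometry comes to hand at once. The calculation locates a saddle point in which the reacting atoms form a ring of six atoms, with a single imaginary frequency of 416i cm-1. It gives C9-H6 at 1.78 Å and N3-H8 at 1.04 Å and C6-H6 at 1.24 Å and O8-H8 at 1.95 Å at the transition state. For reference, the calculation gives an O8-H8 distance of 0.98 Å at the reactant end of the path, and on the other side an N3-H8 distance of 1.02 Å at the product end of the path.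

How far has each bond changed? A convention is needed here: bond orders are Wiberg bond orders in the IAO basis and charges are IAO charges, at B3LYP-D3(BJ)/def2-SVP. By that count, O8-H8 has covered 92% of the way to its product bond order at the transition state, and N3-H8 has covered 88% of the way to its product bond order. For the other hydrogen, C6-H6 has covered 32% of the way to its product bond order, and C9-H6 has covered 21% of the way to its product bond order. As for the sequence, along the path O8-H8 and N3-H8 change together, and along the path O8-H8 changes before C9-H6. Over all four, on average the four forming and breaking bonds stand at 58% of their change in bond order at the transition state. Which motion carries the molecule across the top? In the calculation, C9-H6 makes up 57% of the stretching of the four forming and breaking bonds in the imaginary mode, while N3-H8 makes up 1% of the stretching of the four forming and breaking bonds in the imaginary mode.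

Now the energy, and its convention: what follows is electronic energy at M06-2X/def2-TZVP on geometries from B3LYP-D3(BJ)/def2-SVP in the gas phase wherever nothing else is named, with each barrier counted from the minimum at the reactant end of the path. The calculation gives a barrier of 42.3 kcal/mol in electronic energy above the minimum at the reactant end of the path at M06-2X/def2-TZVP//B3LYP-D3(BJ)/def2-SVP in the gas phase.

The verdicts remain, item by item. On the height: the blind forecast of 40.0 kcal/mol for the barrier in electronic energy above the minimum at the reactant end of the path at M06-2X/def2-TZVP//B3LYP-D3(BJ)/def2-SVP in the gas phase came out 2.3 kcal/mol too low. On the place of the saddle point: the blind forecast that the transition state would be central holds: the transition state is central. On the new bond to nitrogen: the blind forecast of 1.30 Å for N3-H8 at the transition state came out 0.26 Å too long. On the bond to oxygen: the forecast of 1.20 Å for O8-H8 came out 0.75 Å too short.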